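Note to self, groups at the reacting atoms: one end of the chain is a ketene carbon next to a methyl-bearing carbon, the other end is a vinyl methylene, and a para-cyanophenyl group sits mid-chain: `C[C:6](/[CH:1]=[C:2](/c1ccc(C#N)cc1)[CH:3]=[CH2:9])=[C:7]=O>>C[C:6]1=[CH:1][C:2](c2ccc(C#N)cc2)=[CH:3][CH2:9][C:7]1=O`. The step drawn here, read from left to right, is a six-electron ring closure of a dienylketene to a cyclohexa-2,4-dienone.

Reading the open-chain reactant along its labels: C7 is the ketene carbon, doubly bonded to oxygen and to C6. C6 carries the methyl group and a single bond to C1. C1 has one hydrogen and a double bond to C2. C2 holds the para-cyanophenyl group and a single bond to C3. C3 has one hydrogen and a double bond to C9, and C9 is the terminal methylene. The chain from C7 to C9 counts six carbons, so joining its ends gives a six-membered ring. C7-C9 forms, and it is the one new bond; no bond breaks. C7-C6 drops to a single bond, C1-C2 drops to a single bond, and C3-C9 drops to a single bond. C6-C1 rises to a double bond, and C2-C3 rises to a double bond. In the product, the ring ketone carbon C7 has the methyl-bearing C6 on one side and the methylene C9 on the other. C2, with its para-cyanophenyl group, lies opposite C7 in the ring.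

The structures are the gas-phase ones throughout, and a solvent model is laid on them in single-point calculations; as its zero a barrier has the minimum at the reactant end of the path; barriers are told in electronic energy, at B3LYP-D3(BJ)/def2-SVP. For this step the calculation gives a barrier of 6.4 kcal/mol in the gas phase and of 6.2 kcal/mol in a conductor-like polarizable continuum model of toluene; that makes a shift of -0.2 kcal/mol. Taking the 67 counted steps of the class together, the shift of the barrier has -0.2 kcal/mol as its median and -0.3 kcal/mol to -0.1 kcal/mol as the span of eight in ten; this step is one of the counted; it lies within that span. As for a further step of this class, to get the barrier in the conductor-like model of toluene, take 0.2 kcal/mol off the one in the gas phase; the margin on that is 0.1 kcal/mol (so far does the span reach from its median); such a margin leaves the continuum model's own error aside. Put to this step, the rule gives 6.4 kcal/mol less 0.2 kcal/mol, or 6.2 kcal/mol: to the tenth the barrier computed in the conductor-like model of toluene; the barrier in the gas phase, left as it is, lies 0.2 kcal/mol from the value computed in the conductor-like model of toluene.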